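Start with what sits where, as you would at the whiteboard. In `[S-:4][N+:3]#[C:7]c1ccccc1` a phenyl ring sits on C7. C7 is triple-bonded to N3, and N3 carries S4, with a formal plus on N3 and a formal minus on S4. S4 is the open end of that chain. In `[CH:6]#[C:1]OCC` an ethoxy group sits on C1, C1 is triple-bonded to C6, and C6 carries a hydrogen. So one partner has a phenyl ring on its reacting carbon, and the other has the oxygen of an ethoxy group on its reacting carbon.

The reaction as drawn is `c1ccc([C:7]#[N+:3][S-:4])cc1.CCO[C:1]#[CH:6]>>CCO[c:1]1[c:7](-c2ccccc2)[n:3][s:4][cH:6]1`. As drawn, from left to right, this step is a 1,3-dipolar cycloaddition of a nitrile sulfide to an alkyne.

The product holds a five-membered ring of three carbons, one nitrogen and one sulfur. Two bonds form to make it: C7-C1 and S4-C6. The ethoxy group stays on C1 and the phenyl ring stays on C7, which puts those two groups on neighbouring ring atoms. C6 keeps its hydrogen and ends up bonded to S4. C7-N3 and C1-C6, each triple as drawn in the starting materials, are both ring bonds in the product.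

A working chemist wants two things from this calculation: the height of the barrier and the place of its top on the way across. First, the ground rules for the numbers. What follows is electronic energy at B3LYP-D3(BJ)/def2-SVP in the gas phase, with each barrier counted from the complex of the two partners, wherever nothing else is named. The bond orders are of Wiberg's kind, in the IAO basis and the charges are IAO charges.

Where on the path does the transition state lie? The transition state comes at 22% of the stretch of the path in which the bonds change. The atom pairs to watch are C7 with C1 and S4 with C6. At 25% of the stretch of the path in which the bonds change, the electronic energy at B3LYP-D3(BJ)/def2-SVP in the gas phase is 16.6 kcal/mol above the complex of the two partners, with C7-C1 at 2.25 Å (bond order 0.27), S4-C6 at 2.72 Å (0.28).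

How high is the barrier? In the calculation it is a barrier of 16.7 kcal/mol above the complex of the two partners, in electronic energy at B3LYP-D3(BJ)/def2-SVP in the gas phase, beside a barrier of 19.7 kcal/mol above the complex of the two partners, in electronic energy at ωB97M-V/def2-TZVP//B3LYP-D3(BJ)/def2-SVP in the gas phase.

How far have the bond changes come at the transition state? Judged by how far the bond changes have come at the transition state, 20% on average (under 40% early, over 60% late), the transition state is early; the per cent of the stretch says where it lies on the way, which is another measure. Along the path the bonds change in one stage.

Now look again at C7 with C1 and at S4 with C6. At 76% of the stretch of the path in which the bonds change, the electronic energy at B3LYP-D3(BJ)/def2-SVP in the gas phase is 36.5 kcal/mol below the complex of the two partners, with C7-C1 at 1.56 Å (bond order 1.02), S4-C6 at 2.20 Å (0.93). The point at 76% of that stretch is not the path's end: its energy stands 39.6 kcal/mol above the minimum at the product end of the path. Over the step as drawn, the calculation finds a reaction energy that comes to -76.1 kcal/mol between the minima at the two ends of the path, in electronic energy at B3LYP-D3(BJ)/def2-SVP in the gas phase.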